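`C[C:4]#[N+:2][CH2-:9].FC(F)(F)[C:3]1=[CH:1]CCCC1`

Both reactions use the same small partner, `C[C:4]#[N+:2][CH2-:9]`: a chain of C4, N2 and C9, with a methyl group on C4, a positive charge drawn on N2 and a negative charge on the methylene end, C9. Both also use a cyclohexene, with its double bond between C3 and C1 and one hydrogen on C1. What has to happen on the drawing is the same as well: C4-C3 forms, C9-C1 forms, and C3-C1 drops to a single bond. The first reaction reads `C[C:4]#[N+:2][CH2-:9].FC(F)(F)[C:3]1=[CH:1]CCCC1>>C[C:4]1=[N:2][CH2:9][C@H:1]2CCCC[C@@:3]12C(F)(F)F`, and the second reads `C[C:4]#[N+:2][CH2-:9].N#CC[C:3]1=[CH:1]CCCC1>>C[C:4]1=[N:2][CH2:9][C@H:1]2CCCC[C@@:3]12CC#N`. Each product has a five-membered ring fused to a six-membered ring. The new ring runs through C4, N2, C9, C1 and C3, with a double bond between C4 and N2.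

What changes is one group, and it stands on C3. The ring partner `FC(F)(F)[C:3]1=[CH:1]CCCC1` has a trifluoromethyl group there, with three fluorines on the carbon bound to C3. The ring partner `N#CC[C:3]1=[CH:1]CCCC1` has a cyanomethyl group there, with a methylene carbon between C3 and the cyano group. So the change sits on an atom that gains a bond, C3, and right next to C1, the other atom of the double bond. In both products C3 ends up with four carbon neighbours, one of them belonging to the group.

That leaves several open questions. How high is each barrier? Does the bond at the substituted carbon run out in front of its partner? Where on the path does the saddle point lie? Where does the step end?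

For the energies, here the level is ωB97M-V/def2-TZVP//B3LYP-D3(BJ)/def2-SVP in the gas phase, energies are told in electronic energy and a barrier is measured from the separated molecules, save where something else is named. On the barrier, from the trifluoromethyl member to the cyanomethyl member the barrier in electronic energy above the separated molecules at ωB97M-V/def2-TZVP//B3LYP-D3(BJ)/def2-SVP in the gas phase goes up by 1.5 kcal/mol, from 5.9 kcal/mol to 7.4 kcal/mol.

Next come the transition states, read through their bonds: bond orders are Wiberg bond orders in the IAO basis, at B3LYP-D3(BJ)/def2-SVP. The group sits on C3. The bond to start from is C4-C3, set against C9-C1. What does that pair look like with the trifluoromethyl group in place? C9-C1 and C4-C3 are about equally far along at the transition state of the trifluoromethyl member. And with the cyanomethyl group on C3? C9-C1 and C4-C3 are about equally far along at the transition state of the cyanomethyl member. Where do these saddle points stand on the path? In the calculation, the transition state is early in both members. Set side by side, the two members are about the same in the mean share of their change in bond order that the two forming bonds have made, the share of its change in bond order that C4-C3 has made, the share of its change in bond order that C9-C1 has made and the synchronicity, all at the transition state.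

Now the end of the step, where each member has closed the new ring. For the two products, the reaction energy in electronic energy between the separate, relaxed molecules of the two sides at ωB97M-V/def2-TZVP//B3LYP-D3(BJ)/def2-SVP in the gas phase for the trifluoromethyl member, -75.7 kcal/mol, and that for the cyanomethyl member, -75.7 kcal/mol, are about the same. A second pair of barriers remains: the barrier in electronic energy above the separated molecules at B3LYP-D3(BJ)/def2-SVP in the gas phase for the cyanomethyl member, 3.9 kcal/mol, is higher than that for the trifluoromethyl member, 2.4 kcal/mol.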